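Start at the reactant end of the path, with the reaction the way a synthetic chemist writes it on the board: `N#C[C:9]#[N+:2][N-:7]c1ccccc1.c1coc([CH:3]=[O:8])n1>>N#C[C:9]1=[N:2][N:7](c2ccccc2)[C@@H:3](c2ncco2)[O:8]1`. Walk along the left partner atom by atom. A cyano group sits on C9, C9 has a triple bond to N2, which carries the positive charge, N2 is joined to N7, which carries the negative charge, and N7 holds a phenyl ring. The other partner is an aldehyde: C3 is the carbonyl carbon, O8 is its oxygen, and C3 hangs on the ring carbon between the nitrogen and the oxygen of an oxazole ring. As drawn, from left to right, this step is a 1,3-dipolar cycloaddition of a nitrile imine to a carbonyl group.

Now draw the right-hand side and compare. Two bonds form, C9-O8 and N7-C3. They close a five-membered ring, and going round it you meet C9, N2, N7, C3 and O8. O8-C3 drops to a single bond in the same step, and C9-N2 is drawn as a double bond in the new ring. The cyano group stays on C9 and the phenyl ring stays on N7. C3 ends up with four different groups on it: its hydrogen, the oxazole ring, N7 and O8. The phenyl and oxazole rings carry no labels, and none of their bonds changes as drawn.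

Now to walk the path. Here the level is B3LYP-D3(BJ)/def2-SVP in the gas phase, energies are told in electronic energy and a barrier is measured from the complex of the two partners, save where something else is named. By bond order is meant the Wiberg bond order in the IAO basis, by charge the IAO charge.

Look at the two pairs of atoms that have to join, C9 with O8 and N7 with C3. The point at 26% of the stretch of the path in which the bonds change has an electronic energy at B3LYP-D3(BJ)/def2-SVP in the gas phase of 9.7 kcal/mol above the complex of the two partners, with 2.21 Å for C9-O8 (bond order 0.14), 2.32 Å for N7-C3 (0.16).

Where does the transition state lie? The transition state comes at 40% of the stretch of the path in which the bonds change.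

How high is the pass for anyone planning this reaction? The calculation gives an 11.1 kcal/mol barrier in electronic energy above the complex of the two partners at B3LYP-D3(BJ)/def2-SVP in the gas phase. Beside it stands an 11.3 kcal/mol barrier in electronic energy above the complex of the two partners at ωB97M-V/def2-TZVP//B3LYP-D3(BJ)/def2-SVP in the gas phase.

How far have the two new bonds come at the transition state? The two forming bonds have made 27% of their change in bond order at the transition state, on average: by that measure (under 40% early, over 60% late) it is early; where it lies on the way, in per cent of the stretch, is another measure. Along the path the bonds change in one stage.

Now come back to C9-O8 and N7-C3, beyond the transition state. The point at 76% of the stretch of the path in which the bonds change has an electronic energy at B3LYP-D3(BJ)/def2-SVP in the gas phase of 8.4 kcal/mol below the complex of the two partners, with 1.50 Å for C9-O8 (bond order 0.85), 1.91 Å for N7-C3 (0.64).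

The path goes on beyond the point at 76% of that stretch: the energy there is still 28.3 kcal/mol above the minimum at the product end of the path. In the calculation the whole step has a reaction energy that comes to -36.7 kcal/mol in electronic energy between the minima at the two ends of the path at B3LYP-D3(BJ)/def2-SVP in the gas phase. With the geometries unchanged, a better level, ωB97M-V/def2-TZVP, gives this step a reaction energy of -48.4 kcal/mol.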